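Groups at the reacting atoms, in `CC(=O)[C@@H:2]1[CH:7]=[CH:5][CH2:8][O:3][S@@:6]1=O>>CC(=O)/[CH:2]=[CH:7]/[CH:5]=[CH2:8].O=[S:6]=[O:3]`: C2 carries the acetyl group and one hydrogen, S6 carries an exocyclic oxygen, and C8 is a methylene carbon bonded to O3. The step drawn here, read from left to right, is a retro-hetero-Diels-Alder loss of sulfur dioxide from a sultine to a diene. On the left stands one molecule, the sultine, a six-membered ring of C2, C7, C5, C8, O3 and S6, with C7-C5 drawn as the ring double bond and both C2 and S6 drawn as stereocentres. On the right stand two molecules. One is the open-chain diene, with the acetyl group on C2 at one end of the chain and a methylene end at C8. The other is sulfur dioxide, made of S6, O3 and the exocyclic oxygen. Two bonds break: C2-S6 and C8-O3. Every bond on the right links atoms already bonded in the ring, with no newly joined pair. C2-C7 rises to a double bond, and C5-C8 rises to a double bond. C7-C5 drops to a single bond. O3-S6 rises to a double bond. Neither C2 nor S6 is a stereocentre on the right. The C2-C7 double bond is drawn trans, with the acetyl group on C2 opposite C5 on C7. The energies are electronic, in the gas phase; each reaction energy is taken between the separate, relaxed molecules of the two sides; one set of geometries, optimised at B3LYP-D3(BJ)/def2-SVP, serves both levels. The reaction energy of this step is 10.2 kcal/mol at B3LYP-D3(BJ)/def2-SVP, -0.5 kcal/mol at B3LYP-D3(BJ)/def2-TZVP; the shift is -10.7 kcal/mol; the reaction energy's sign turns between the two levels. Among the 326 steps counted for this class, the median shift is -10.8 kcal/mol and eight of ten fall between -11.6 kcal/mol and -10.1 kcal/mol; this step, one of those counted, lies inside that span. On a further step of the class, the reaction energy at B3LYP-D3(BJ)/def2-TZVP is estimated as the one at B3LYP-D3(BJ)/def2-SVP less 10.8 kcal/mol, with a margin of 0.8 kcal/mol, that span's farthest reach from its median; the margin is on the shift between the two levels alone, not on how accurate either level is. For this step the rule yields 10.2 kcal/mol less 10.8 kcal/mol, that is -0.6 kcal/mol, where B3LYP-D3(BJ)/def2-TZVP gives -0.5 kcal/mol, a gap of 0.1 kcal/mol, inside the margin.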